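First thought on seeing `N#CC[N:1]=[N+:3]=[N-:9].Fc1cccc(C[C:8]#[CH:6])c1>>N#CC[n:1]1[n:3][n:9][cH:6][c:8]1Cc1cccc(F)c1`: a chain of three nitrogens and a carbon-carbon triple bond, two pieces that can close a five-membered ring. The step drawn here, read from left to right, is a 1,3-dipolar cycloaddition of an azide to an alkyne. Partner A is `N#CC[N:1]=[N+:3]=[N-:9]`, which bears N1, N3 and N9, and partner B is `[CH:6]#[C:8]Cc1cccc(F)c1`, which bears C6 and C8.

Reading the drawing the way one reads any reaction scheme, N1 carries the cyanomethyl group and N9 is the open end of the nitrogen chain. C6 is the alkyne carbon that keeps its hydrogen, and C8 carries the benzyl group with the fluorine on its ring. The two new bonds are N1-C8 and N9-C6. The product ring holds N1, N3, N9, C6 and C8, and the cyanomethyl and benzyl groups sit on neighbouring ring atoms.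

The forecaster reasoned that these two groups would get in each other's way as they came together. N1-C8 should therefore stay the longer of the two new bonds at the transition state, with N9-C6 the shorter. The forecaster reasoned that the cyano group would pull electron density through the saturated carbon and help the reaction slightly. The benzyl group was thought to act as a plain alkyl group that would neither activate the triple bond much nor conjugate with it. The barrier should then be that of an unactivated azide and alkyne, with a small reduction from the cyano group. The forecaster argued that counting it as a free energy from the complex would raise it, since two molecules would lose freedom of movement. The forecaster judged that neither new bond would be well formed at the transition state. The energy of the finished ring should still be unreleased, and the transition state should therefore stand central between the two ends.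

Three questions now go to the calculation: how high the climb is, how long the new bonds are at the top of it, and how far they have come there. Before any bond changes, the separate partners can be read by their frontier orbitals. Partner A has the HOMO of partner A at -7.9 eV at B3LYP-D3(BJ)/def2-SVP and the LUMO of partner A at -1.6 eV at B3LYP-D3(BJ)/def2-SVP. Partner B has the HOMO of partner B at -6.8 eV at B3LYP-D3(BJ)/def2-SVP and the LUMO of partner B at -0.6 eV at B3LYP-D3(BJ)/def2-SVP. Of the two possible pairings, the gap from the HOMO of partner B to the LUMO of partner A at B3LYP-D3(BJ)/def2-SVP, 5.3 eV, is smaller than the gap from the HOMO of partner A to the LUMO of partner B at B3LYP-D3(BJ)/def2-SVP, 7.3 eV.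

Next come the energies, and for these the level is ωB97M-V/def2-TZVP//B3LYP-D3(BJ)/def2-SVP in the gas phase, the energies are given in free energy (low modes after Grimme, 1 M) and a barrier is counted from the complex of the two partners, unless something else is named. The climb from the complex comes out as a 24.8 kcal/mol barrier in free energy (low modes after Grimme, 1 M) above the complex of the two partners at ωB97M-V/def2-TZVP//B3LYP-D3(BJ)/def2-SVP in the gas phase. The blind forecast of 29.0 kcal/mol for the barrier in free energy (low modes after Grimme, 1 M) above the complex of the two partners at ωB97M-V/def2-TZVP//B3LYP-D3(BJ)/def2-SVP in the gas phase lies 4.2 kcal/mol over the calculated value. Closing the ring gives a -62.9 kcal/mol reaction energy in free energy (low modes after Grimme, 1 M) between the minima at the two ends of the path at ωB97M-V/def2-TZVP//B3LYP-D3(BJ)/def2-SVP in the gas phase.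

Then the geometry of the top of the climb. The optimised structure has N1-C8 measuring 2.26 Å at the transition state, and the forecast of 2.30 Å for N1-C8 is 0.04 Å longer than the calculated value and counts as a hit. The other new bond comes with N9-C6 measuring 2.12 Å; the forecast of 2.15 Å for N9-C6 is 0.03 Å longer than the calculated value and counts as a hit. At the product end of the path the ring has N1-C8 measuring 1.37 Å at the product end of the path and N9-C6 measuring 1.36 Å.

The remaining question is how far the bonds have come, and where the charge has gone on the way. By bond order is meant the Wiberg bond order in the IAO basis, by charge the IAO charge, at B3LYP-D3(BJ)/def2-SVP. The new bonds carry an N1-C8 bond order of 0.23 at the transition state and an N9-C6 bond order of 0.33. The old framework stands at an N1-N3 bond order of 1.45, an N3-N9 bond order of 2.09 and a C8-C6 bond order of 2.53. Partner A has taken up 0.07 e of charge at the transition state, and partner B has given up 0.07 e of charge at the transition state. On the benzyl-bearing carbon the calculation goes from a charge of -0.03 e on C8 at the reactant end of the path to a charge of 0.02 e on C8 at the transition state. Along the path the bonds change in one stage. N1-C8 has made 19% of its change in bond order at the transition state, and N9-C6 has made 24% of its change in bond order. On average the two forming bonds stand at 22% of their change in bond order, with a synchronicity of 0.88 at the transition state. The blind forecast that the transition state would be central does not hold: the transition state is early.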